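Which bonds are really moving at the saddle point of this step, and how high does that saddle point stand? The step as drawn: `CO[c:4]1nc[cH:3][n:5][n:6]1.Fc1ccc(C[C:9]#[CH:7])cc1>>CO[c:4]1nc[cH:3][c:9](Cc2ccc(F)cc2)[cH:7]1.[N:5]#[N:6]`. As drawn, from left to right, this step is a Diels-Alder reaction of a triazine or pyridazine with an alkyne in which dinitrogen leaves in the same kinetic step. From the saddle point the path followed at this level leads down to the aromatic ring and dinitrogen and passes the bicyclic adduct's geometry without stopping at a minimum. Partner A is `CO[c:4]1nc[cH:3][n:5][n:6]1`, which bears C3, C4, N5 and N6, and partner B is `[CH:7]#[C:9]Cc1ccc(F)cc1`, which bears C7 and C9.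

Reading the drawing: partner A is a six-membered ring with three nitrogens. The methoxy group stands on C4, and C3 carries a hydrogen. Partner B is a terminal alkyne: C7 carries a hydrogen, and C9 carries the methylene that links it to the fluorophenyl ring. Two bonds have to form, C4-C7 and C3-C9. Two have to break, C4-N6 and N5-C3, and N5 and N6 leave as dinitrogen. The ends are unlike: C4, with its methoxy group, meets the hydrogen-bearing C7, while C3 meets C9 with its side chain. Do the two new bonds keep pace with each other all the same? And where along the path do the two ring bonds give way?

Geometry first. The optimised structure at the saddle point has C4-C7 at 2.11 Å and C3-C9 at 2.13 Å and C4-N6 at 1.40 Å and N5-C3 at 1.39 Å at the transition state. Back at the start, the ring has C4-N6 at 1.35 Å at the reactant end of the path and N5-C3 at 1.34 Å. The new bonds finish with C4-C7 at 1.41 Å at the product end of the path and C3-C9 at 1.41 Å.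

One convention for the next part: by bond order is meant the Wiberg bond order in the IAO basis, by charge the IAO charge, at B3LYP-D3(BJ)/def2-SVP. On the forming side, C4-C7 stands at 28% of its change in bond order at the transition state, and C3-C9 stands at 27% of its change in bond order. Along the path C4-C7 and C3-C9 change together. On the breaking side, C4-N6 stands at 14% of its change in bond order at the transition state, and N5-C3 stands at 16% of its change in bond order. Along the path N5-C3 and C4-N6 change together. Between the pairs, along the path C4-C7 changes before C4-N6, and along the path C3-C9 changes before N5-C3. The four forming and breaking bonds have made 21% of their change in bond order on average at the transition state, and the saddle point is early. The path runs in two stages through a single transition state, with no minimum between them.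

Now the height. The setting, unless another is named: electronic energy, ωB97M-V/def2-TZVP//B3LYP-D3(BJ)/def2-SVP, the gas phase, with a barrier measured from the separated molecules. The calculation finds a barrier that comes to 24.4 kcal/mol in electronic energy above the separated molecules at ωB97M-V/def2-TZVP//B3LYP-D3(BJ)/def2-SVP in the gas phase.

Which partner gives electrons? The gap from the HOMO of partner A to the LUMO of partner B at B3LYP-D3(BJ)/def2-SVP, 5.8 eV, is larger than the gap from the HOMO of partner B to the LUMO of partner A at B3LYP-D3(BJ)/def2-SVP, 4.6 eV, and partner B has given up 0.04 e of charge at the transition state.

What does bending each partner into shape cost? The 25.0 kcal/mol of electronic energy to distort partner A, the 14.3 kcal/mol of electronic energy to distort partner B and the electronic interaction energy of -18.2 kcal/mol between them add up to the barrier of 21.1 kcal/mol in electronic energy above the separated molecules at B3LYP-D3(BJ)/def2-SVP in the gas phase.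

And where does the step end? It closes with a -100.6 kcal/mol reaction energy in electronic energy between the separate, relaxed molecules of the two sides at ωB97M-V/def2-TZVP//B3LYP-D3(BJ)/def2-SVP in the gas phase.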